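`c1coc(/[N:3]=[CH:2]/[C:1]2=[C:6]([CH3:4])CCC2)c1`

What sits on the reacting atoms, as drawn? N3 carries a furan ring and stands double-bonded to C2. C2 holds one hydrogen and links N3 to C1. C1 is a ring carbon, double-bonded to its ring neighbour C6. C6 carries a methyl group with carbon C4, and H4 is one of the hydrogens of that methyl group. The carbocycle has five ring atoms. Trust none of this until it is set beside the step itself: `c1coc(/[N:3]=[CH:2]/[C:1]2=[C:6]([CH3:4])CCC2)c1>>c1coc([NH:3]/[CH:2]=[C:1]2/CCC[C:6]2=[CH2:4])c1`.

Which bonds must change? H4-C4 breaks and H4-N3 forms. In the drawn structures C4-C6 rises to a double bond, C1-C2 rises to a double bond, C6-C1 drops to a single bond, and C2-N3 drops to a single bond. The step drawn here, read from left to right, is a [1,5] sigmatropic shift of hydrogen from a methyl group, cis to the imine carbon and facing the lone pair of nitrogen, to the nitrogen of a 1-azadiene, giving a dienamine.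

What might one expect from the structures alone? The forecaster argued that a carbon-hydrogen bond would have to be largely broken while the new bond would be only partly made. It reasoned that nitrogen at the end of the chain would lower the cost somewhat. The forecaster reasoned that the product would give up the conjugated imine and get only partial compensation from the enamine. It expected the step to be uphill, so the transition state should lie on the product side. The forecaster pictured one hydrogen passing between two atoms in one cyclic motion. The breaking of H4-C4 and the forming of H4-N3 should then run in concert, and the path should have one smooth stage.

A sceptic now wants the path itself. The setting, unless another is named: electronic energy, B3LYP-D3(BJ)/def2-SVP, the gas phase, with a barrier measured from the minimum at the reactant end of the path. Bond orders are Wiberg bond orders in the IAO basis.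

Where does H4 stand between C4 and N3 on the climb? 27% of the way along the stretch of the path in which the bonds change, the electronic energy at B3LYP-D3(BJ)/def2-SVP in the gas phase lies 22.1 kcal/mol above the minimum at the reactant end of the path; H4-N3 measures 1.56 Å (bond order 0.19), H4-C4 measures 1.20 Å (0.70).

Where does the transition state lie? The transition state is reached at 41% of the stretch of the path in which the bonds change. The blind forecast that the transition state would be late does not hold: the two forming and breaking bonds have made 53% of their change in bond order at the transition state, on average: by that measure (under 40% early, over 60% late) it is central; where it lies on the way, in per cent of the stretch, is another measure.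

Each bond by itself, then: what of H4-C4? H4-C4 has made half of its change by 39% of the stretch of the path in which the bonds change. And H4-N3? H4-N3 has made half of its change by 41% of that stretch. Do the two change together? The blind forecast that the two bonds would change together along the path is left without a verdict here.

How high is the saddle point? The calculation gives a barrier of 31.8 kcal/mol at ωB97M-V/def2-TZVP//B3LYP-D3(BJ)/def2-SVP in the gas phase, in electronic energy, above the minimum at the reactant end of the path. Beside it stands a barrier of 29.4 kcal/mol at B3LYP-D3(BJ)/def2-SVP in the gas phase, in electronic energy, above the minimum at the reactant end of the path. The blind forecast of 33.0 kcal/mol for the barrier in electronic energy above the minimum at the reactant end of the path at B3LYP-D3(BJ)/def2-SVP in the gas phase turned out 3.6 kcal/mol too high.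

And the shape of the whole profile? The blind forecast that the path would run in one stage holds: the path runs in one stage.

What remains of H4-C4 past the summit, and how firmly does the former H4 sit on N3? 73% of the way along the stretch of the path in which the bonds change, the electronic energy at B3LYP-D3(BJ)/def2-SVP in the gas phase lies 18.5 kcal/mol above the minimum at the reactant end of the path; H4-N3 measures 1.03 Å (bond order 0.78), H4-C4 measures 1.81 Å (0.09). The path goes on beyond the point at 73% of that stretch: the energy there is still 9.9 kcal/mol above the minimum at the product end of the path. The step carries an 8.6 kcal/mol reaction energy at B3LYP-D3(BJ)/def2-SVP in the gas phase, in electronic energy, between the minima at the two ends of the path.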